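`c1cc(C)c2[n:6][c:5]([n:3]([CH3:4])c2c1)-[c:2]1[c:1](c(cn[cH:8]1)-c1cc(C#N)cc(c1)F)N1[CH2:7][C@@H](N)CC1`

Neighbours of the C2-C5 bond first, the moving part in this pyridine joined to a benzimidazole: `c1cc(C)c2[n:6][c:5]([n:3]([CH3:4])c2c1)-[c:2]1[c:1](c(cn[cH:8]1)-c1cc(C#N)cc(c1)F)N1[CH2:7][C@@H](N)CC1`. Next to the axis, C1 bears a nitrogen substituent, C8 bears a hydrogen, N3 bears a methyl group and N6 is bare. The motion is a rotation about the bond linking two aromatic rings, through the plane. The carbon beside C1 holds an aryl ring with a fluorine and a nitrile, and the pyrrolidine ring on C1 holds a primary amine. H7 sits on a pyrrolidine carbon bonded to that ring's nitrogen, and H4 belongs to the methyl group. A neural network potential named OrbMol v2 yielded energies and coordinates. In the flat form C1 lines up with N6, and C8 with N3. A second flat form, C1 beside N3, was left out. Before any numbers, here is the blind forecast, made from the drawing alone.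

Working blind, the forecaster saw that the pyrrolidine on C1 was bulky and that the neighbouring aryl ring buttressed it, leaving it no room to lean away, while C8 carried only H8. The forecaster judged this passage the easier way through, with the pyrrolidine beside bare N6 and H8 beside the methyl group, and thought the opposite pairing of pyrrolidine against methyl far worse. Penalties still remained in that reckoning: H8 pressed into the methyl hydrogens, only partly repaid by conjugation between the rings, and the pyrrolidine carbons and nitrogen lone pair crowded N6 and its lone pair. Twisting and pyramidalising the pyrrolidine and splaying the angles at C2 and C5 offered relief, the forecaster reasoned, but the buttressing aryl ring limited it, and any contact between the primary amine and N6 in the twisted minimum had to weaken or rearrange. The forecast came out as a moderate barrier, low for a hindered biaryl, as the flat path avoided the worst clash. For the start, the forecaster pictured the rings well twisted, with both sides of the bond crowded and conjugation too weak to flatten them further.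

Now the calculated path. The twist of one ring against the other moves from about 65° through 7° at the saddle to about 65°. The guess for the twist at the start, 55°, lay about 10° too narrow. Next come the contacts on either side of the axis. At the saddle point, where C1 meets N6, H7···N6 is down to 2.20 Å. Where C8 passes N3, H8···H4 closes to 2.08 Å at the saddle. The axis and the angle beside it deserve a line in the notes too. C2-C5 reads 1.48 Å in the transition state, against 1.47 Å at the start and 1.48 Å at the end. The angle C8-C2-C5 runs from 118° at the start to 121° at the transition state and to 119° at the end. The torsion C1-C2-C5-N3 is 167° at the saddle point. The potential was fitted to ωB97M-V in def2-TZVPD. Now the energies. Energies are gas-phase electronic energy, counted from the starting form, save where noted. The passage carries a 12.6 kcal/mol barrier in electronic energy. The path started from one starting conformer. For the barrier in electronic energy the guess came to 7.5 kcal/mol, 5.1 kcal/mol too low. Then the bookkeeping for both ends of the path. Counted from the start, the final form is 1.0 kcal/mol higher in electronic energy. The final form faces a return barrier of 11.6 kcal/mol in electronic energy. In free energy at 298 K the end lies at 0.5 kcal/mol against the start. The entry to copy down beside all this is 13.6 kcal/mol as the free energy of activation at 298 K (low modes after Grimme).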